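`CC(=O)N(C)[CH2:3][CH2:2][S@:4](C)=[O:8]>>CC(=O)N(C)[CH:3]=[CH2:2].C[S:4][OH:8]`

`C[S@@:4](=[O:8])[CH2:2][CH2:3]C=O>>C[S:4][OH:8].O=C[CH:3]=[CH2:2]`

The two reactions drawn here belong to one class: read from left to right, each is a sulfoxide syn elimination.

What stays the same in both reactions is the core: a methyl sulfoxide, in which the sulfur S4 carries a methyl group and the oxygen O8, joined through the methylene carbon C2 to C3, which holds the hydrogen H3. The acetyl(methyl)amino member is a sulfoxide with an amide at the other end of that chain, and the formyl member is a sulfoxide with an aldehyde there. In one step, in both reactions, H3-C3 breaks, H3-O8 forms and C2-S4 breaks, and C3-C2 rises to a double bond while S4-O8 drops to a single bond. The one group that is changed sits directly on C3, an atom that loses its bond to H3. In the acetyl(methyl)amino member, C3 is bonded to a nitrogen that also bears a methyl group and an acetyl group. In the formyl member, C3 is bonded to the carbon of a formyl group. No bond inside either group forms or breaks as drawn. Each molecule gives two products. One is methanesulfenic acid in both reactions. The other is the alkene of C2 and C3 with the changed group on C3: an enamide from the acetyl(methyl)amino member, acrolein from the formyl member.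

The zero of both barriers is the reactant at its lowest located minimum; two barriers that lie 1.0 kcal/mol or less apart count as too close to call; the energies in both media rest on the geometries optimised in the gas phase; all barriers here are electronic energies from one level, B3LYP-D3(BJ)/def2-SVP.

In the gas phase, the acetyl(methyl)amino member has a barrier of 29.3 kcal/mol and the formyl member one of 13.7 kcal/mol: the two lie 15.6 kcal/mol apart, and the formyl member has the lower barrier.

In a conductor-like polarizable continuum model of toluene the barrier is 29.8 kcal/mol for the acetyl(methyl)amino member and 14.7 kcal/mol for the formyl member; the gap is 15.1 kcal/mol, and the lower barrier is the formyl member's.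

With the change of medium the acetyl(methyl)amino member's barrier moves by +0.5 kcal/mol and the formyl member's by +1.0 kcal/mol; the gap, the formyl member's barrier less the acetyl(methyl)amino member's, goes from -15.6 kcal/mol to -15.1 kcal/mol: a move of 0.5 kcal/mol.

With 74 pairs of 69 reactions of this class counted, the median size of a barrier's move is 1.0 kcal/mol, that of a gap's move 0.3 kcal/mol; 0.8 kcal/mol or less holds for eight of ten gaps; where the gap is called in the gas phase, in 59 pairs, the order holds in the conductor-like model of toluene in 54, turns in none and is too close to call in 5; the count holds this pair too.

Turning to a further pair of the class, carry the gap over from the gas phase to the conductor-like model of toluene unchanged and allow 0.8 kcal/mol, which covers eight cases of ten; the barriers themselves move at least twice as far: 1.0 kcal/mol in the median against 0.3 kcal/mol; none of these numbers says how accurate the continuum model is.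

The gap of this pair moves by 0.5 kcal/mol, which lies within the 0.8 kcal/mol of eight in ten; the order of the two holds, with the formyl member the lower in the gas phase as in the conductor-like model of toluene.

How often such an estimate holds was counted on some computed cases of the class; for further cases it may hold less often.

A basis as small as def2-SVP describes oxidised sulfur poorly. With the geometries unchanged, a better level, ωB97M-V/def2-TZVP, gives gas-phase barriers of 42.4 kcal/mol for the acetyl(methyl)amino member and 22.2 kcal/mol for the formyl member.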